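Which number is "the barrier" of this step, when one saddle point can be quoted with several values?

Start from the atoms that react in `CCOC(=O)[C:2]#[N+:1][S-:8].Fc1cc(F)cc([C:7]#[N:3])c1>>CCOC(=O)[c:2]1[n:1][s:8][c:7](-c2cc(F)cc(F)c2)[n:3]1`. C2 carries the ethyl ester group and is triply bonded to N1. N1 has the positive formal charge and bears S8, which has the negative one. C7 is the cyano carbon, triply bonded to N3 and attached to a phenyl ring with two fluorine atoms. C2-N3 and S8-C7 form. The product holds a five-membered ring. As drawn, from left to right, this step is a 1,3-dipolar cycloaddition of a nitrile sulfide to a cyano group.

How high is the saddle point above the start? What becomes of that number when the kind of energy changes? And from which starting point is it counted?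

Let us fix a convention. Unless something else is named, barriers are counted from the separated molecules and given in electronic energy, in the gas phase, at ωB97M-V/def2-TZVP//B3LYP-D3(BJ)/def2-SVP. The step then has a barrier of 8.3 kcal/mol at ωB97M-V/def2-TZVP//B3LYP-D3(BJ)/def2-SVP in the gas phase, in electronic energy, above the separated molecules.

Now take the kinds of energy one at a time. With zero-point energy comes a barrier of 8.7 kcal/mol at ωB97M-V/def2-TZVP//B3LYP-D3(BJ)/def2-SVP in the gas phase, in electronic energy with zero-point energy, above the separated molecules. The enthalpy of activation is the difference in enthalpy between the transition state and the starting point of the count. The enthalpy count gives a barrier of 8.6 kcal/mol at ωB97M-V/def2-TZVP//B3LYP-D3(BJ)/def2-SVP in the gas phase, in enthalpy, above the separated molecules. Free energy brings a barrier of 20.3 kcal/mol at ωB97M-V/def2-TZVP//B3LYP-D3(BJ)/def2-SVP in the gas phase, in free energy (harmonic, 1 atm), above the separated molecules. The barrier, counted from the separated molecules, rises by 12.0 kcal/mol when free energy (harmonic, 1 atm) takes the place of electronic energy at B3LYP-D3(BJ)/def2-SVP in the gas phase. A different treatment of the low modes brings us to a barrier of 22.1 kcal/mol at ωB97M-V/def2-TZVP//B3LYP-D3(BJ)/def2-SVP in the gas phase, in free energy (low modes after Grimme, 1 atm), above the separated molecules. With the other standard state, the harmonic treatment comes to a barrier of 18.4 kcal/mol at ωB97M-V/def2-TZVP//B3LYP-D3(BJ)/def2-SVP in the gas phase, in free energy (harmonic, 1 M), above the separated molecules. The low-mode treatment comes to a barrier of 20.3 kcal/mol at ωB97M-V/def2-TZVP//B3LYP-D3(BJ)/def2-SVP in the gas phase, in free energy (low modes after Grimme, 1 M), above the separated molecules.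

Does the count have to begin at the separated molecules? The two partners also form a complex, a minimum at the reactant end of the path. From there the step has a barrier of 15.0 kcal/mol at ωB97M-V/def2-TZVP//B3LYP-D3(BJ)/def2-SVP in the gas phase, in electronic energy, above the complex of the two partners. And the free energy from that same minimum? That count comes to a barrier of 16.7 kcal/mol at ωB97M-V/def2-TZVP//B3LYP-D3(BJ)/def2-SVP in the gas phase, in free energy (low modes after Grimme, 1 M), above the complex of the two partners.

How far apart do the two zeros lie? Counted from the complex of the two partners the barrier in electronic energy at B3LYP-D3(BJ)/def2-SVP in the gas phase is 8.0 kcal/mol higher than counted from the separated molecules. The depth of the complex is no sharp number here: in a double-zeta basis close partners borrow each other's basis functions, and that lowers both the complex and the transition state by a few kcal/mol against the separated molecules.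

Where does the step lead? It ends at `CCOC(=O)c1nsc(-c2cc(F)cc(F)c2)n1`. The step shows a -46.9 kcal/mol reaction energy at B3LYP-D3(BJ)/def2-SVP in the gas phase, in electronic energy, between the minima at the two ends of the path. The step has a -55.0 kcal/mol reaction energy at ωB97M-V/def2-TZVP//B3LYP-D3(BJ)/def2-SVP in the gas phase, in electronic energy, between the minima at the two ends of the path.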